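`C[C:1]1(C)[C:4](=O)[O:9][C@@H:3]1C=O`

C1-C4 and C3-O9 are the bonds to find, and you find them here: `C[C:1]1(C)[C:4](=O)[O:9][C@@H:3]1C=O>>C[C:1](C)=[CH:3]C=O.O=[C:4]=[O:9]`. As drawn, from left to right, this step is a loss of carbon dioxide from a beta-lactone ([2+2] cycloreversion to an alkene). What stands on the left? A ring of four atoms, three carbons and one oxygen, closed as a lactone. Which atom carries what? C1 bears two methyl groups and is bonded to C3 and C4; C3 bears a hydrogen and an aldehyde group and is bonded to O9; C4 bears the carbonyl oxygen and is bonded to O9. C3 is a stereocentre on the left. What stands on the right? Two molecules: an unsaturated aldehyde that holds C1 and C3, and carbon dioxide, which holds C4 and O9. Now the changes: C1-C4 breaks and C3-O9 breaks. C1-C3 rises to a double bond, and O9-C4 rises to a double bond. Which pair of atoms is newly joined? None: you will find both of those pairs already bonded in the ring. Each reaction energy is taken between the separate, relaxed molecules of the two sides; all energies are electronic energies in the gas phase; one set of geometries, optimised at B3LYP-D3(BJ)/def2-SVP, serves both levels. The reaction energy of this step is -17.2 kcal/mol at B3LYP-D3(BJ)/def2-SVP, -13.7 kcal/mol at ωB97M-V/def2-TZVP: a shift of +3.5 kcal/mol. Among the 172 steps counted for this class, the median shift is +1.2 kcal/mol, with eight of ten between +0.3 kcal/mol and +1.7 kcal/mol; among those counted, this step lies over that span. For a further step of this class, the class's rule gives its reaction energy at ωB97M-V/def2-TZVP as the one at B3LYP-D3(BJ)/def2-SVP plus 1.2 kcal/mol, give or take 0.9 kcal/mol, that span's farthest reach from its median; the margin tells how well the one level can stand in for the other in this class, not how accurate either is. Worked on this step, -17.2 kcal/mol plus 1.2 kcal/mol makes -16.0 kcal/mol, against -13.7 kcal/mol at ωB97M-V/def2-TZVP; the difference, 2.3 kcal/mol, is outside the margin.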